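How far along its path does the saddle point of this step lie, how does that go with the reaction energy, and does this step go with its class?

At the reactant end of the path, no bond has started to change: the ketene and the aldehyde each still have all the bonds they are drawn with, and the reaction as drawn is `O=[C:9]=[CH:4]Cl.FC(F)(F)c1cccc([CH:1]=[O:5])c1>>O=[C:9]1[C@H:4](Cl)[C@@H:1](c2cccc(C(F)(F)F)c2)[O:5]1`. As drawn, from left to right, this step is a [2+2] cycloaddition of a ketene with a carbonyl compound to a beta-lactone.

The ketene is `O=[C:9]=[CH:4]Cl`. C9 is its central carbon, double-bonded to the terminal oxygen on one side and to C4 on the other. C4 carries one chlorine atom and one hydrogen. The aldehyde is `[O:5]=[CH:1]c1cccc(C(F)(F)F)c1`. C1 is its carbonyl carbon, double-bonded to O5, and C1 carries one hydrogen and a benzene ring. That benzene ring bears a trifluoromethyl group in the meta position relative to C1. The trifluoromethyl group therefore stands on no reacting atom: the neighbours of C1 are O5, the hydrogen and a carbon of the benzene ring. The one halogen directly on a reacting atom is the chlorine on C4.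

Two bonds form between the two molecules. C4-C1 is a new bond, joining the chlorine-bearing carbon of the ketene to the carbonyl carbon of the aldehyde. C9-O5 is a new bond, joining the central carbon of the ketene to the aldehyde oxygen. In the same step, C4-C9 drops to a single bond. C1-O5 also drops to a single bond. C9 keeps its double bond to the oxygen that came with the ketene.

The product is a beta-lactone, with a four-membered ring of three carbons and one oxygen. Going round that ring, the atoms are C9, C4, C1 and O5, and then C9 again. In the product, C4 carries the chlorine and a hydrogen, and C1 carries a hydrogen and the substituted benzene ring. The chlorine and the benzene ring thus stand on adjacent ring carbons. As drawn, C4 and C1 are both stereocentres.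

Energies are electronic, at B3LYP-D3(BJ)/def2-SVP in the gas phase, counted from the complex of the two partners; how far a bond has come means the share made of its change in Wiberg bond order between the path's two ends. The barrier comes to 17.1 kcal/mol, the reaction energy to -25.8 kcal/mol. At the saddle point C4-C1 measures 2.58 Å (bond order 0.20) and C9-O5 measures 1.64 Å (bond order 0.56). On the mean the two forming bonds have come 37% of their way at the saddle point; the 342 steps of its class computed alike show a median of 34%, eight of ten between 29% and 41%: this step lies inside that span. Halved at the median of their reaction energies, -30.7 kcal/mol, these steps show a median of 32% at the saddle points of the more downhill half and of 36% in the other half: 4 points apart, the more downhill half the less far along, but step by step the tie is weak (a correlation of +0.33 between reaction energy and progress; under +0.50): in this class the two halves do not part clearly; this step is of the less downhill half. From class to class: of the 87 classes computed alike, the third whose median reaction energies are the most downhill (-107.9 kcal/mol to -31.5 kcal/mol) has its classes' saddle points at a median of 27%, the middle third 39%, the third at the uphill end (-9.5 kcal/mol to +39.7 kcal/mol) 51%; this step's class, at -30.7 kcal/mol, is of the middle third; for related steps textbooks know this direction, the more downhill the earlier the saddle point, as the Hammond postulate. A next step of this step's class has 7 points to allow for around the class's median: eight of ten or more of its steps keep within that.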